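Let us put the step on the board: `C[CH2:1]C.C[C:3](C)(C)[CH:6]=O>>C[CH:3](C)C.C[CH:1](C)[CH:6]=O`.

The forecaster pictured one concerted exchange across four centers. It reasoned that no lone pair, pi system or metal center would assist that exchange. It thought the carbonyl group on C6 would stay a spectator and would open no cyclic six-electron pathway. A transfer of a hydrogen together with a carbon between two saturated carbons should be electronically forbidden in the concerted sense. The forecaster concluded that this forbidden character would govern the height of the barrier, and it guessed one figure for it.

Then the forecaster turned to where the saddle point should sit. It reasoned that a secondary carbon-hydrogen bond would be traded for a slightly weaker tertiary one. It expected a carbon-carbon bond at a quaternary center to give way to a slightly stronger one at a secondary center. The forecaster concluded that the two effects should largely cancel, and that the transition state should sit near the middle of the path.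

Last came the hydrogen. Both C1-H1 and C3-H1 should be stretched with the hydrogen shared between C1 and C3. The forecaster expected C3-H1 to be the longer of the two because the hydrogen would have to approach C3 past three methyl groups. It guessed a length for each of them.

Now let us turn to the calculation and name the players. Partner A is `C[CH2:1]C`, which bears C1 and H1, and partner B is `C[C:3](C)(C)[CH:6]=O`, which bears C3 and C6. Reading the drawing again, C1-H1 and C3-C6 break, C3-H1 and C6-C1 form, and the reacting atoms make a ring of four. All our energies share one convention: the level is B3LYP-D3(BJ)/def2-SVP in the gas phase and the energies are given in electronic energy, unless something else is named; a barrier is counted from the separated molecules.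

How high is the climb? One answer is an 83.8 kcal/mol barrier in electronic energy above the separated molecules at ωB97M-V/def2-TZVP//B3LYP-D3(BJ)/def2-SVP in the gas phase. A second answer is an 82.1 kcal/mol barrier in electronic energy above the separated molecules at M06-2X/def2-TZVP//B3LYP-D3(BJ)/def2-SVP in the gas phase. The third, in our convention, is a 78.1 kcal/mol barrier in electronic energy above the separated molecules at B3LYP-D3(BJ)/def2-SVP in the gas phase. The blind forecast of 90.0 kcal/mol for the barrier in electronic energy above the separated molecules at B3LYP-D3(BJ)/def2-SVP in the gas phase was 11.9 kcal/mol too high.

Let us ask what the climb pays for. Bending partner A into shape costs an electronic distortion energy of partner A of 41.9 kcal/mol at B3LYP-D3(BJ)/def2-SVP in the gas phase. For partner B the bill is an electronic distortion energy of partner B of 45.2 kcal/mol at B3LYP-D3(BJ)/def2-SVP in the gas phase. Against these two entries we write an electronic interaction energy of -8.9 kcal/mol between the two distorted partners at the transition state at B3LYP-D3(BJ)/def2-SVP in the gas phase. Across the whole exchange the calculation has a 0.3 kcal/mol reaction energy in electronic energy between the separate, relaxed molecules of the two sides at B3LYP-D3(BJ)/def2-SVP in the gas phase.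

Now we draw the four-membered ring itself, and the hydrogen comes first. We take C1-H1 next. The path has C1-H1 measuring 1.10 Å at the reactant end of the path, and then C1-H1 measuring 1.53 Å at the transition state. The forecast of 1.35 Å for C1-H1 was 0.18 Å too short. On the C3 side we write C3-H1 measuring 1.11 Å at the product end of the path beside C3-H1 measuring 1.55 Å at the transition state. The forecast of 1.45 Å for C3-H1 was 0.10 Å too short, which counts as a hit. The carbon frame carries C3-C6 measuring 2.00 Å and C6-C1 measuring 1.99 Å.

What does the motion across the saddle look like? The optimised structure has a single imaginary frequency of 1429i cm-1. Of the stretching of the four forming and breaking bonds in the imaginary mode, C1-H1 makes up 49%. Of the stretching of the four forming and breaking bonds in the imaginary mode, C3-H1 makes up 49%.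

Next we follow the electrons, and for that we fix our terms: charges are IAO charges and bond orders are Wiberg bond orders in the IAO basis. The charge moves between the molecules: partner A has given up 0.26 e of charge at the transition state, and partner B has taken up 0.26 e of charge at the transition state. On the migrating hydrogen we find H1 with a charge of 0.11 e at the reactant end of the path and H1 with a charge of 0.25 e at the transition state. On the formyl carbon we find C6 with a charge of 0.27 e at the reactant end of the path and C6 with a charge of 0.16 e at the transition state.

How far have the bonds come? The two bonds to hydrogen give C1-H1 with a bond order of 0.21 and C3-H1 with a bond order of 0.19. The two carbon-carbon bonds give C3-C6 with a bond order of 0.41 and C6-C1 with a bond order of 0.43. As progress, C1-H1 stands at 78% of its change in bond order, and C3-H1 stands at 21% of its change in bond order. For the carbon frame, C3-C6 stands at 57% of its change in bond order, and C6-C1 stands at 44% of its change in bond order. At the transition state, C3-H1 is less advanced than C1-H1. The four bonds as a set show a synchronicity of 0.76 at the transition state. The four forming and breaking bonds have made 50% of their change in bond order on average at the transition state. The blind forecast that the transition state would be central holds: the transition state is central.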